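`[CH2:2]=[NH+:1][CH2-:7].C/[CH:9]=[CH:3]/C1OCCO1`

What actually happens when this ylide meets the alkene, and how high is the barrier on the way to the ring?

Let us start with the ring of reacting atoms. It has five atoms: N1, C2 and C7 come from one partner, C3 and C9 from the other. Here is the whole step as drawn, with those labels on the atoms: `[CH2:2]=[NH+:1][CH2-:7].C/[CH:9]=[CH:3]/C1OCCO1>>C[C@H:9]1[CH2:2][NH:1][CH2:7][C@@H:3]1C1OCCO1`.

As drawn, from left to right, this step is a 1,3-dipolar cycloaddition of an azomethine ylide to an alkene.

Take the left side slowly. In `[CH2:2]=[NH+:1][CH2-:7]` the middle atom is N1, which bears a formal positive charge and one hydrogen. C2 is joined to N1 by a double bond, and C7 is joined to N1 by a single bond and carries the formal negative charge. In `C/[CH:9]=[CH:3]/C1OCCO1` the double bond runs between C9 and C3. C9 bears a methyl group, and C3 bears the ring with its two oxygen atoms.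

Now read the right side, `C[C@H:9]1[CH2:2][NH:1][CH2:7][C@@H:3]1C1OCCO1`. C2 is bonded to C9 and C7 is bonded to C3, so a new ring closes through N1, and the ring with the two oxygen atoms stands unchanged on C3. Two bonds form, C2-C9 and C7-C3. C2-N1 drops to a single bond, and so does C9-C3. The methyl group is the reference group for the shape, and this path is the endo one.

That is all the drawing tells us. For the path we need the calculation. Unless the sentence names something else, read every energy as electronic energy at B3LYP-D3(BJ)/def2-SVP in the gas phase and every barrier as measured from the complex of the two partners. The bond orders are of Wiberg's kind, in the IAO basis. The path has a single stage.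

Along the path, keep your eye on the pair C2 and C9 and the pair C7 and C3, the atoms that the two new bonds join. The point at 1% of the stretch of the path in which the bonds change has an electronic energy at B3LYP-D3(BJ)/def2-SVP in the gas phase of 2.4 kcal/mol above the complex of the two partners, with 2.85 Å for C2-C9 (bond order 0.08), 2.90 Å for C7-C3 (0.07).

Where does the transition state lie? The transition state is reached at 36% of the stretch of the path in which the bonds change.

How high is that saddle point? The calculation gives a barrier that comes to 4.5 kcal/mol in electronic energy above the complex of the two partners at B3LYP-D3(BJ)/def2-SVP in the gas phase. Beside it stands a barrier that comes to 5.5 kcal/mol in electronic energy above the complex of the two partners at ωB97M-V/def2-TZVP//B3LYP-D3(BJ)/def2-SVP in the gas phase.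

How far have the two forming bonds come at that point? Early or late is judged here by the bond orders: on average the two forming bonds have come 23% of their way at the transition state (early under 40%, late over 60%), which makes it early; the place on the way, in per cent of the stretch, is a second measure.

Now return to C2 and C9, and to C7 and C3. The point at 52% of the stretch of the path in which the bonds change has an electronic energy at B3LYP-D3(BJ)/def2-SVP in the gas phase of 1.9 kcal/mol above the complex of the two partners, with 2.23 Å for C2-C9 (bond order 0.47), 2.38 Å for C7-C3 (0.41).

The point at 52% of that stretch is not the path's end: its energy stands 62.3 kcal/mol above the minimum at the product end of the path. The step as a whole has a -60.4 kcal/mol reaction energy in electronic energy between the minima at the two ends of the path at B3LYP-D3(BJ)/def2-SVP in the gas phase. B3LYP-D3(BJ)/def2-SVP puts this step's reaction energy too high: on the same geometries ωB97M-V/def2-TZVP gives -68.7 kcal/mol.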